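Let us put `C[C:9](=[C:6]=N)[C:7](C)(N)[CH2:1]O` on the board and read what sits around the reacting atoms. C7 is a quaternary carbon: it carries a methyl group, an amino group, the hydroxymethyl carbon C1, and C9. C9 carries a methyl group of its own and is doubly bonded to C6. C6 is in turn doubly bonded to a nitrogen that bears one hydrogen, so C9, C6 and that nitrogen make a cumulated unit. C1 is a methylene carbon with a hydroxyl group on it.

Now the product, `[H]/N=[C:6](\[C:9](C)=[C:7](\C)N)[CH2:1]O`. The hydroxymethyl group has changed its place of attachment. C1-C7 breaks and C1-C6 forms. C6-C9 drops to a single bond, and C9-C7 rises to a double bond. The nitrogen on C6 keeps its double bond, and the amino group stands on one carbon of the new double bond. The four atoms C1, C7, C9 and C6 are the ones that matter, and at the transition state they form a ring of four atoms.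

What would one say from the drawings alone? The forecaster reasoned that a saturated carbon could not bond well to two centres at once in so small a ring, so it expected a barrier that is not trivial. The forecaster argued that the amino group on C7 should push electron density toward C9-C7 as C1-C7 loosens, and that C6 should accept the migrating group. The forecaster thought that this help would bring the barrier down somewhat from that of a plain alkyl shift. The forecaster also expected the breaking bond to be further along than the forming one, because it thought that the amino group would weaken C1-C7 while C1 would not yet be close to C6. It therefore guessed that the forming bond would be slightly the longer of the two at the saddle point.

We turn to the geometry of the saddle point, where the calculation gives lengths of 2.33 Å for C1-C7 and 2.10 Å for C1-C6 at the transition state. The guess that the forming bond would be slightly the longer of the two does not hold: it is the shorter. On the breaking bond: the forecast of 2.10 Å for C1-C7 is 0.23 Å shorter than the calculated value. On the forming bond: the forecast of 2.15 Å for C1-C6 is 0.05 Å longer than the calculated value and counts as a hit.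

How far has each bond changed in that picture? A word on definitions: the charges are IAO charges and the bond orders are of Wiberg's kind, in the IAO basis, at B3LYP-D3(BJ)/def2-SVP on the data set's geometries. The calculation gives a bond order of 0.28 for C1-C7 at the transition state and a bond order of 0.42 for C1-C6. As shares of the whole change: C1-C7 has made 72% of its change in bond order, and C1-C6 has made 43% of its change in bond order. On the comparison of the two: the blind forecast that C1-C7 would be further along than C1-C6 at the transition state has the numbers leaning in its favour: they put C1-C7 ahead, though not by enough on every measure for a firm call. For the backbone of the ring the calculation gives a bond order of 1.57 for C6-C9 at the transition state and a bond order of 1.03 for C9-C7. Where does charge sit on the migrating carbon and its two partners? The calculation gives a charge of -0.21 e on C1, with a charge of 0.17 e on C6 and a charge of 0.25 e on C7. On the average of the two bonds: the two forming and breaking bonds have made 58% of their change in bond order on average. On the place of the saddle point between the two sides: the transition state is central.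

Only now do we ask about energies, and a convention comes with them: what follows is electronic energy at B3LYP-D3/TZVP in the gas phase wherever nothing else is named, with each barrier counted from the reactant as the data set optimised it on its own. The saddle point and the energies, at B3LYP-D3/TZVP, come from the RGD1 data set, which assigned the saddle point to this reaction with a trained classifier and reports no path followed from it at a DFT level; ours, on the data set's geometries, are the bond orders and charges, at B3LYP-D3(BJ)/def2-SVP. The data set lists this step in the opposite direction: the side told here as the reactant is the one that it lists as the product, and the barrier told here is counted from the data set's own energies of the saddle point and of that side.

How high is the climb? The calculation gives a 66.4 kcal/mol barrier in electronic energy at B3LYP-D3/TZVP in the gas phase (above the reactant as the data set optimised it on its own). On the height: the blind forecast of 36.0 kcal/mol for the barrier in electronic energy at B3LYP-D3/TZVP in the gas phase (above the reactant as the data set optimised it on its own) lies 30.4 kcal/mol under the calculated value. How do the two sides compare? The calculation gives a reaction energy in electronic energy at B3LYP-D3/TZVP in the gas phase (between the molecules of the two sides, each as the data set optimised it on its own) that comes to -20.9 kcal/mol. For the way back, the calculation gives a reverse barrier of 87.3 kcal/mol in electronic energy at B3LYP-D3/TZVP in the gas phase (above the product as the data set optimised it on its own).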